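In `C[C:9]1([N:7]=O)[CH2:3][CH:4]1N>>C/[C:9]([CH2:3][N:7]=O)=[CH:4]/N`, the bond C3-N7 forms, the bonds C4-C3 and C9-N7 break, and C9-C4 rises to a double bond. The drawn reactant is a three-membered carbon ring made of C9, C3 and C4. C9 carries a methyl group and the nitroso group, bound through its nitrogen N7; C3 is the methylene of the ring; C4 is a ring carbon with one hydrogen and the amino group. The drawn product holds no ring. Its C9 still carries the methyl group and is still joined to C3, but C3 now bears the nitroso group through N7, and C4, with its amino group, is joined to C9 by a double bond. The nitroso group therefore passes from C9 to the neighbouring ring atom C3, and the ring opens between C3 and C4. All the change lies in the four atoms C9, N7, C3 and C4. What is open is the height of the barrier, the place of the transition state on the path, and whether the bonds change together or one after the other.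

Following these atoms along the path takes two conventions. What follows is electronic energy at B3LYP-D3(BJ)/def2-SVP in the gas phase wherever nothing else is named, with each barrier counted from the minimum at the reactant end of the path. Further, by bond order is meant the Wiberg bond order in the IAO basis, by charge the IAO charge. The bonds to read on the way are C3-N7, C4-C3 and C9-N7. 1% into the stretch of the path in which the bonds change, the electronic energy at B3LYP-D3(BJ)/def2-SVP in the gas phase stands at 8.1 kcal/mol above the minimum at the reactant end of the path; C3-N7 is 2.37 Å long (bond order 0.05), C4-C3 is 1.64 Å long (0.90), C9-N7 is 1.45 Å long (1.00).

How high is the barrier? The computed climb is a 47.5 kcal/mol barrier in electronic energy above the minimum at the reactant end of the path at B3LYP-D3(BJ)/def2-SVP in the gas phase, and next to it stands a 56.0 kcal/mol barrier in electronic energy above the minimum at the reactant end of the path at ωB97M-V/def2-TZVP//B3LYP-D3(BJ)/def2-SVP in the gas phase. Where on the path does the transition state lie? The transition state comes at 54% of the stretch of the path in which the bonds change. The three forming and breaking bonds have made 52% of their change in bond order at the transition state, on average: by that measure (under 40% early, over 60% late) it is central; where it lies on the way, in per cent of the stretch, is another measure. How do the bonds stand at the transition state? C4-C3 is further along than C3-N7 at the transition state, and at the transition state, C4-C3 is further along than C9-N7. Do the bonds change together or one after the other? Along the path C3-N7 lags behind C4-C3, and along the path C9-N7 lags behind C4-C3. C4-C3 reaches half of its change at 33% of the stretch of the path in which the bonds change, C3-N7 reaches half of its change at 53% of that stretch, and C9-N7 reaches half of its change at 68% of that stretch. The path has a single stage.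

Beyond the transition state, the bond to look at is C9-N7: 74% into the stretch of the path in which the bonds change, the electronic energy at B3LYP-D3(BJ)/def2-SVP in the gas phase stands at 32.8 kcal/mol above the minimum at the reactant end of the path; C3-N7 is 1.84 Å long (bond order 0.74), C4-C3 is 2.45 Å long (0.02), C9-N7 is 1.79 Å long (0.44). The point at 74% of that stretch is not the path's end: its energy stands 41.4 kcal/mol above the minimum at the product end of the path. The calculation gives a -8.6 kcal/mol reaction energy in electronic energy between the minima at the two ends of the path at B3LYP-D3(BJ)/def2-SVP in the gas phase.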